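On the left of `FC(F)(F)[C@@H:4]([F:9])[CH2:2][SiH3:5]>>[F:9][SiH3:5].FC(F)(F)[CH:4]=[CH2:2]`, C4 is a stereocentre bearing fluorine F9, a trifluoromethyl group and one hydrogen. Its neighbour C2 is a methylene carbon bearing the silyl group, whose silicon Si5 has three hydrogens. As drawn, from left to right, this step is a four-centre beta-elimination of a 2-substituted ethylsilane. The fluorine changes partner from carbon to silicon: C4-F9 breaks and Si5-F9 forms, a bond between two atoms that sit on neighbouring carbons in the reactant. Si5-C2 breaks as well, which takes the silyl group off the carbon chain. Two molecules come out: `[F:9][SiH3:5]`, in which Si5 now bears F9 and its three hydrogens, and `[CH2:2]=[CH:4]C(F)(F)F`, in which C2-C4 rises to a double bond and C2 is a terminal methylene end. On geometries from B3LYP-D3(BJ)/def2-SVP throughout: electronic energies in the gas phase, with barriers from the reactant at its lowest located minimum. The barrier of this step: 39.1 kcal/mol at B3LYP-D3(BJ)/def2-SVP; 36.3 kcal/mol at B3LYP-D3(BJ)/def2-TZVP; the move, -2.8 kcal/mol. Of its class 114 steps are computed alike: for them that move has a median of -2.5 kcal/mol, and eight of ten lie between -4.6 kcal/mol and -1.9 kcal/mol: this step lies inside that span. For a next step of this class computed alike, add the class's median to its barrier at B3LYP-D3(BJ)/def2-SVP and allow 2.1 kcal/mol either way for the barrier at B3LYP-D3(BJ)/def2-TZVP: in the class itself that held for eight of ten or more of the steps. Left as it stands, this step's 39.1 kcal/mol at B3LYP-D3(BJ)/def2-SVP lies 2.8 kcal/mol from its barrier at B3LYP-D3(BJ)/def2-TZVP; with the median added the sum reads 36.6 kcal/mol and misses by 0.3 kcal/mol: within the allowance. The 114 steps counted do not include this step.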